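Cyclopropyl member: `C1CC1[C:3]#[N+:8][O-:4].C[C:9](C)=[CH2:2]>>C[C:9]1(C)[C:3](C2CC2)=[N:8][O:4][CH2:2]1`

Hydrogen member: `[CH:3]#[N+:8][O-:4].C[C:9](C)=[CH2:2]>>C[C:9]1(C)[CH:3]=[N:8][O:4][CH2:2]1`

Each of the two reactions drawn here, read from left to right, is a 1,3-dipolar cycloaddition of a nitrile oxide to an alkene.

Same alkene in both members: isobutene, whose double bond runs from C2, a methylene end, to C9, which carries two methyl groups. Same nitrile oxide unit too: C3 is triple-bonded to N8, N8 is bonded to O4, the positive formal charge sits on N8 and the negative one on O4. Two bonds form, C3-C9 and O4-C2, and no bond breaks outright. C3-N8 is drawn triple in the reactant and double in the product, and C9-C2 drops to a single bond. The one change sits on C3 itself, an atom that gains a bond: the cyclopropyl member has a cyclopropyl group there, a three-membered carbon ring joined through one ring carbon, and the hydrogen member has a plain hydrogen atom. This group is the only substituent of the nitrile oxide, and O4 carries none. Nothing in the cyclopropyl ring is drawn as changing. Each product is an isoxazoline, a five-membered ring of C3, N8, O4, C2 and C9, with the two methyl groups on C9 and the cyclopropyl group or the hydrogen atom on C3.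

One set of geometries, from the gas phase, serves both media; gaps of 1.0 kcal/mol or less are left uncalled; all barriers here are electronic energies from one level, B3LYP-D3(BJ)/def2-SVP; either member's barrier starts from the separated molecules. In the gas phase the barrier is 12.9 kcal/mol for the cyclopropyl member and 14.1 kcal/mol for the hydrogen member, a gap of 1.2 kcal/mol with the cyclopropyl member as the lower. The barriers in a conductor-like polarizable continuum model of acetonitrile are 14.5 kcal/mol for the cyclopropyl member and 15.5 kcal/mol for the hydrogen member, a gap of 1.0 kcal/mol: too close to call. Set against the gas phase, the conductor-like model of acetonitrile moves the cyclopropyl member's barrier by +1.6 kcal/mol and the hydrogen member's by +1.4 kcal/mol; the gap between the two, counted as the hydrogen member's barrier less the cyclopropyl member's, changes from +1.2 kcal/mol to +1.0 kcal/mol, by 0.2 kcal/mol. Over 781 counted pairs, made of 884 reactions of this class, a gap moves by 0.3 kcal/mol in the median where a barrier moves by 1.6 kcal/mol (sizes alone), and by 0.7 kcal/mol or less in eight pairs of ten; counted over the 445 pairs whose gap is called in the gas phase: the same order in the conductor-like model of acetonitrile in 388, the other order in 1, too close to call in 56; the count holds this pair too. For a further pair of this class, the gap in the gas phase stands for the gap in the conductor-like model of acetonitrile, give or take 0.7 kcal/mol in eight cases of ten; a single barrier is another matter: its median move, 1.6 kcal/mol, is at least twice the gap's, 0.3 kcal/mol; these numbers are on the change of medium alone, not on how true the continuum model is. Here the gap moves by 0.2 kcal/mol and so lies within the 0.7 kcal/mol that eight of ten keep; the order of the two is called in the gas phase and too close to call in the conductor-like model of acetonitrile.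

How often such an estimate holds was counted on some computed cases of the class; for further cases it may hold less often.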